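`CC[C:9]([CH:1]=[CH2:2])=[CH2:3].FC(F)[CH:5]=[O:6]`

Six atoms make up the ring in which the bonds change at the saddle point, taken in turn as C2, C1, C9, C3, O6 and C5 in the reaction `CC[C:9]([CH:1]=[CH2:2])=[CH2:3].FC(F)[CH:5]=[O:6]>>CC[C:9]1=[CH:1][CH2:2][C@@H:5](C(F)F)[O:6][CH2:3]1`.

The step drawn here, read from left to right, is a hetero-Diels-Alder reaction of a diene with a heterodienophile.

What must change can be read from the drawn structures. C2-C5 forms between a methylene end of the diene and the aldehyde carbon. C3-O6 forms between the other methylene end and the aldehyde oxygen. C5-O6 drops to a single bond, as do C2-C1 and C9-C3, and C1-C9 rises to a double bond. The ethyl group stays on C9 and the difluoromethyl group stays on C5. The transition state is endo, with the difluoromethyl group as the reference group.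

Where do the geometries come from? The saddle point and the minima on both sides were optimised at B3LYP-D3(BJ)/def2-SVP, and each other level is a single point on those geometries. That leaves three questions. How high is the barrier at the geometry's own level, what do the other levels give, and how large is the shift between them?

What follows is electronic energy at B3LYP-D3(BJ)/def2-SVP in the gas phase, with each barrier counted from the separated molecules, wherever nothing else is named.

For the first question, the calculation arrives at a barrier that comes to 13.1 kcal/mol above the separated molecules, in electronic energy at B3LYP-D3(BJ)/def2-SVP in the gas phase. And the first of the other levels? A single point on the same structures yields a barrier that comes to 20.7 kcal/mol above the separated molecules, in electronic energy at B3LYP/def2-SVP//B3LYP-D3(BJ)/def2-SVP in the gas phase. The remaining level brings a barrier that comes to 11.4 kcal/mol above the separated molecules, in electronic energy at PBE0-D3(BJ)/def2-SVP//B3LYP-D3(BJ)/def2-SVP in the gas phase.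

What separates the two ends of the step, the reactants and the ring product? For the geometry's own level, the computed value is a -35.1 kcal/mol reaction energy between the separate, relaxed molecules of the two sides, in electronic energy at B3LYP-D3(BJ)/def2-SVP in the gas phase. The first single point on those minima yields a -30.0 kcal/mol reaction energy between the separate, relaxed molecules of the two sides, in electronic energy at B3LYP/def2-SVP//B3LYP-D3(BJ)/def2-SVP in the gas phase. The second brings a -44.1 kcal/mol reaction energy between the separate, relaxed molecules of the two sides, in electronic energy at PBE0-D3(BJ)/def2-SVP//B3LYP-D3(BJ)/def2-SVP in the gas phase.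

How large are the shifts in the barrier for this one saddle point? At B3LYP-D3(BJ)/def2-SVP, in electronic energy, the D3(BJ) dispersion term lowers the barrier, counted from the separated molecules, by 7.6 kcal/mol. Against the geometry's own level, in electronic energy in the gas phase, the change from B3LYP-D3(BJ)/def2-SVP to PBE0-D3(BJ)/def2-SVP//B3LYP-D3(BJ)/def2-SVP lowers the barrier, counted from the separated molecules, by 1.7 kcal/mol.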